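`CC(=O)[C:10]1=[CH:2][C@@H:11]2[C:7](=O)[O:6][C@@:3]1(c1ccccc1)[CH:5]=[CH:4]2`

Reading the drawing, a phenyl group sits on C3, an acetyl group sits on the neighbouring C10, and C11 carries a hydrogen: `CC(=O)[C:10]1=[CH:2][C@@H:11]2[C:7](=O)[O:6][C@@:3]1(c1ccccc1)[CH:5]=[CH:4]2>>O=[C:7]=[O:6].CC(=O)[c:10]1[c:3](-c2ccccc2)[cH:5][cH:4][cH:11][cH:2]1`. The step drawn here, read from left to right, is a retro-Diels-Alder loss of carbon dioxide from the bicyclic adduct of a 2-pyrone and an alkyne. The reactant is a bridged bicycle with C3 and C11 as its two bridgehead carbons, joined by three bridges of two atoms each. One bridge is C10 and C2, linked by a double bond, with C10 attached to C3 and C2 attached to C11; C2 bears a hydrogen. The second bridge is C5 and C4, also linked by a double bond, with C5 attached to C3 and C4 attached to C11; each bears a hydrogen. The third bridge is the lactone: O6 is the ring oxygen on C3, C7 is the carbonyl carbon on C11, and O6 and C7 are bonded to each other. C3 has no hydrogen, and its four neighbours are O6, C5, C10 and the phenyl group. Two bonds break, C11-C7 and C3-O6, and the lactone bridge leaves as carbon dioxide, in which O6-C7 rises to a double bond. What is new in the other product is a benzene ring made of the six carbons C3, C10, C2, C11, C4 and C5. C3 now bears the phenyl group as its substituent, C10 the acetyl group, and C2, C11, C4 and C5 a hydrogen each. Gas phase, electronic energies, barriers from the reactant at its lowest located minimum; the geometries come from B3LYP-D3(BJ)/def2-SVP. Between B3LYP-D3(BJ)/def2-SVP and B3LYP-D3(BJ)/def2-TZVP this step's barrier moves by -1.8 kcal/mol: from 10.9 kcal/mol to 9.1 kcal/mol. Of its class 357 steps are computed alike: for them that move has a median of -1.6 kcal/mol, and eight of ten lie between -2.0 kcal/mol and -1.3 kcal/mol: this step lies inside that span. The barrier at B3LYP-D3(BJ)/def2-TZVP of a next step computed alike is estimated by its barrier at B3LYP-D3(BJ)/def2-SVP with the class's median added, give or take 0.4 kcal/mol: eight of ten or more of the counted steps lay inside. Left as it stands, this step's 10.9 kcal/mol at B3LYP-D3(BJ)/def2-SVP lies 1.8 kcal/mol from its barrier at B3LYP-D3(BJ)/def2-TZVP; the sum with the median, 9.3 kcal/mol, is 0.2 kcal/mol off, within the allowance. The 357 steps counted include this step. B3LYP-D3(BJ)/def2-TZVP puts this step's barrier too low: on the same geometries ωB97M-V/def2-TZVP gives 16.4 kcal/mol.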